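I open with the step as drawn: `CC(C)[C:8]1([C:6](=O)[N:5]=[N+:2]=[N-:3])CC1>>CC(C)[C:8]1([N:5]=[C:6]=O)CC1.[N:2]#[N:3]`. The forecaster thought at once that C8 would migrate from C6 to N5 as the two terminal nitrogens leave as dinitrogen. As drawn, from left to right, this step is a Curtius rearrangement.

I read the structures before anything else. The reactant carries a three-membered carbon ring and an isopropyl group. C8 is the ring carbon that bears the isopropyl group and the carbonyl carbon C6. That makes C8 a fully substituted carbon. N5 is the azide nitrogen joined to C6, and N2 and N3 are the other two azide nitrogens. C8-C6 breaks. C8-N5 forms. N5-N2 breaks. C6-N5 rises to a double bond, and N2-N3 rises to a triple bond. I commit to that list and move on to the height of the climb.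

The forecaster reasoned that a migrating carbon able to carry partial positive character would ease the barrier. It reasoned that the isopropyl group would add mild electron release. The strong driving force of losing dinitrogen should help as well. Against that, the forecaster argued that C8 would have to pass through a three-center arrangement with C6 and N5. It also reasoned that conjugation of the azide with the carbonyl would stabilise the starting molecule. The forecaster expected one figure to come out of these opposing pulls, slightly eased by the tertiary carbon.

For the geometry, the forecaster pictured C8-C6 as stretched but unbroken, with C8 bridging toward N5. It expected N5-N2 to be elongated as dinitrogen begins to leave. The forecaster judged both breaking bonds to be incomplete at the saddle point. It concluded that the transition state would be central.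

Now I stop reasoning from the drawing and turn to the calculation. I need a convention before any energy: energies are given in electronic energy at B3LYP-D3(BJ)/def2-TZVP//B3LYP-D3(BJ)/def2-SVP in the gas phase, unless something else is named, and a barrier is counted from the reactant at its lowest located minimum. For the step as a whole, the calculation arrives at a reaction energy of -47.8 kcal/mol in electronic energy between the separate, relaxed molecules of the two sides at B3LYP-D3(BJ)/def2-TZVP//B3LYP-D3(BJ)/def2-SVP in the gas phase. How high is the pass? Keeping the structures of the saddle point and of the minima on both sides as B3LYP-D3(BJ)/def2-SVP gave them, the barrier in electronic energy above the reactant at its lowest located minimum in the gas phase is 38.7 kcal/mol at B3LYP-D3(BJ)/def2-SVP, 34.1 kcal/mol at B3LYP-D3(BJ)/6-31G(d), 38.2 kcal/mol at PBE0-D3(BJ)/def2-TZVP, 34.4 kcal/mol at ωB97X-D/6-311+G(d,p) and 33.0 kcal/mol at B3LYP-D3(BJ)/def2-TZVP. The blind forecast of 27.0 kcal/mol for the barrier in electronic energy above the reactant at its lowest located minimum at B3LYP-D3(BJ)/def2-TZVP//B3LYP-D3(BJ)/def2-SVP in the gas phase was 6.0 kcal/mol too low.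

I go to the structure at the top. The optimised structure has a single imaginary frequency of 551i cm-1. Now the bond that carries the migrating carbon. For C8-C6 I read a C8-C6 distance of 1.49 Å at the reactant end of the path and a C8-C6 distance of 1.57 Å at the transition state. The forecast of 1.95 Å for C8-C6 was 0.38 Å too long.

Next, the bond to the leaving nitrogens. N5-N2 shows an N5-N2 distance of 1.23 Å at the reactant end of the path and an N5-N2 distance of 1.79 Å at the transition state. The forecast of 1.65 Å for N5-N2 was 0.14 Å too short, which counts as a hit.

One distance remains. For C8-N5 the path has a C8-N5 distance of 2.16 Å and a C8-N5 distance of 1.42 Å at the product end of the path.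

What moves in the imaginary mode? N5-N2 makes up 71% of the stretching of the three forming and breaking bonds in the imaginary mode, and C8-N5 makes up 27% of the stretching of the three forming and breaking bonds in the imaginary mode. I note the third bond too: C8-C6 makes up 2% of the stretching of the three forming and breaking bonds in the imaginary mode.

I need a scale for the bonds and atoms: the charges are IAO charges and the bond orders are of Wiberg's kind, in the IAO basis, at B3LYP-D3(BJ)/def2-SVP. The nitrogen atoms come next. N2 carries 0.36 e on N2 at the reactant end of the path and 0.15 e on N2 at the transition state. N5 carries -0.33 e on N5 at the reactant end of the path and -0.26 e on N5 at the transition state.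

Then the three bonds that form or break. The optimised structure has a C8-N5 bond order of 0.17, a C8-C6 bond order of 0.79 and an N5-N2 bond order of 0.49. The bond order of C8-C6 at the transition state, 0.79, is larger than that of N5-N2, 0.49.

I put each bond on its own path. C8-N5 has made 16% of its change in bond order at the transition state. C8-C6 has made 22% of its change in bond order. N5-N2 has made 66% of its change in bond order. On average the three forming and breaking bonds stand at 35% of their change in bond order. The blind forecast that the transition state would be central does not hold: the saddle point is early.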